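On seeing the structures, the forecaster thought of a carbamoyl group moving from nitrogen to the neighbouring carbon. The reactant is `C/[C-]=[N+](\N)C(N)=O`, and with labels it reads `C/[C-:9]=[N+:5](\N)[C:1](N)=O`. As drawn, C9 bears a formal negative charge and a methyl group, N5 bears a formal positive charge and an amino group, and the carbonyl carbon C1 of the carbamoyl group is attached to N5. In the product, `C/[C:9]([C:1](N)=O)=[N:5]\N`, no formal charge is drawn and C1 is attached to C9. Two bonds change: C1-C9 forms, and C1-N5 breaks. C1, N5 and C9 are the three reacting atoms, so the transition state holds a ring of three atoms.

The forecaster reasoned that the negatively charged carbon would attack the adjacent carbonyl carbon much as in an acyl transfer. It reasoned that the positively charged nitrogen should leave readily, since it would depart as an uncharged nitrogen of the imine type. The amino group on that nitrogen was thought to steady it as the bond lets go. The forecaster argued that the methyl group would make the carbanion somewhat more reactive. The loss of the charge separation, with the conjugation gained in the product, was expected to make the step strongly downhill. From this the forecaster inferred that the transition state should be early, with the new bond still long and the breaking bond stretched only a little beyond its starting length. The three-membered arrangement was expected to cost something, yet the forecaster judged that the barrier would be low.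

Geometry comes before energy. The calculation starts from a C1-N5 distance of 1.47 Å at the reactant end of the path and ends at a C1-C9 distance of 1.51 Å at the product end of the path. Between these two minima it locates a saddle point with C1-C9 at 1.83 Å and C1-N5 at 1.58 Å at the transition state, and this point carries a single imaginary frequency of 435i cm-1. Within that mode, C1-C9 makes up 75% of the stretching of the two forming and breaking bonds in the imaginary mode. As to the course between the minima, the path has a single stage.

How far has each bond changed at the saddle point? A convention is needed for the answer: bond orders are Wiberg bond orders in the IAO basis and charges are IAO charges, at B3LYP-D3(BJ)/def2-SVP. The calculation gives C1-C9 with a bond order of 0.46 at the transition state and C1-N5 with a bond order of 0.66. In terms of progress, C1-C9 stands at 46% of its change in bond order, while C1-N5 stands at 28% of its change in bond order. For the pair, on average the two forming and breaking bonds stand at 37% of their change in bond order. The charges give a further view of the three atoms. The calculation places -0.18 e on C9 at the reactant end of the path and -0.03 e on C9 at the transition state. The carbonyl carbon holds 0.49 e on C1 at the reactant end of the path and 0.48 e on C1 at the transition state.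

The energies need their convention as well: unless something else is named, an energy here is an electronic energy at ωB97M-V/def2-TZVP on geometries from B3LYP-D3(BJ)/def2-SVP in the gas phase, and a barrier is counted from the minimum at the reactant end of the path. For the step as a whole the calculation gives a reaction energy of -37.1 kcal/mol in electronic energy between the minima at the two ends of the path at ωB97M-V/def2-TZVP//B3LYP-D3(BJ)/def2-SVP in the gas phase. How high is the climb, and how does it depend on the functional? According to the calculation, the same saddle point gives a barrier in electronic energy above the minimum at the reactant end of the path in the gas phase of 37.3 kcal/mol at B3LYP-D3(BJ)/def2-SVP, 35.6 kcal/mol at M06-2X/def2-TZVP and 36.4 kcal/mol at ωB97M-V/def2-TZVP.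

The verdicts can now be taken item by item. On the place of the saddle point along the path, the blind forecast that the transition state would be early holds: this is an early transition state. On the forming bond, the blind forecast of 2.05 Å for C1-C9 at the transition state came out 0.22 Å too long. On the breaking bond, the forecast of 1.52 Å for C1-N5 came out 0.06 Å too short, which counts as a hit. On the height of the climb, the blind forecast of 12.0 kcal/mol for the barrier in electronic energy above the minimum at the reactant end of the path at ωB97M-V/def2-TZVP//B3LYP-D3(BJ)/def2-SVP in the gas phase came out 24.4 kcal/mol too low.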